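In `c1ccc(C[N:4]=[N+:5]=[N-:7])cc1.FC(F)(F)[C:6]#[CH:2]>>FC(F)(F)[c:6]1[n:7][n:5][n:4](Cc2ccccc2)[cH:2]1` the bonds to be made are N4-C2 and N7-C6, and none of the drawn bonds has to break. N4 is the azide nitrogen that carries the group, N7 is the bare terminal nitrogen with the formal negative charge, and N5, between them, bears the formal positive charge. On the other reactant, `[CH:2]#[C:6]C(F)(F)F`, C2 carries the hydrogen and C6 the trifluoromethyl group. C2-C6 is a triple bond as drawn and N5-N7 a double bond, and both stay in the product as bonds of the ring. Every product of the series holds a five-membered ring of three nitrogens and two carbons. Walking round that ring, one passes N4, N5, N7, C6 and C2, and then comes back to N4. All four members share this frame, with the same alkyne and the same pairing of atoms.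

What differs from member to member? Only the group on N4. In the benzyl member that group is a methylene carbon with a phenyl ring behind it. In the allyl member, `C=CC[N:4]=[N+:5]=[N-:7]`, it is a methylene carbon with a carbon-carbon double bond behind it. In the methylsulfonyl member, `CS(=O)(=O)[N:4]=[N+:5]=[N-:7]`, N4 is bound to a sulfur that carries two oxygens and a methyl group. In the phenylsulfonyl member, `[N-:7]=[N+:5]=[N:4]S(=O)(=O)c1ccccc1`, the sulfur with its two oxygens carries a phenyl ring. The atom bound directly to N4 sorts the members into two pairs: carbon for benzyl and allyl, sulfur for methylsulfonyl and phenylsulfonyl. In every member the variation sits one bond away from a reacting atom, N4, at the opposite end of the three nitrogens from N7. Two questions are open. Does this split into pairs show up in the climb, and what else changes from member to member along with it?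

How high is the climb for each member? A word on the energies comes first: unless the sentence names something else, read every energy as electronic energy at ωB97M-V/def2-TZVP on geometries from B3LYP-D3(BJ)/def2-SVP in the gas phase and every barrier as measured from the separated molecules. In rising order of the barrier in electronic energy above the separated molecules at ωB97M-V/def2-TZVP//B3LYP-D3(BJ)/def2-SVP in the gas phase: the benzyl member, 15.7 kcal/mol, and the allyl member, 15.9 kcal/mol, about the same; the phenylsulfonyl member, 17.6 kcal/mol, and the methylsulfonyl member, 18.1 kcal/mol, about the same. Across the series the calculation finds a range of 2.4 kcal/mol between the lowest and the highest value of the barrier in electronic energy above the separated molecules at ωB97M-V/def2-TZVP//B3LYP-D3(BJ)/def2-SVP in the gas phase in the series.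

Where on the path does the transition state stand? From here on the talk is of bonds under construction, and by bond order is meant the Wiberg bond order in the IAO basis, at B3LYP-D3(BJ)/def2-SVP. The transition state is early in all four members.

How far apart are the reacting atoms at that point? The two members with carbon on N4 have N4-C2 at 2.13 Å and N7-C6 at 2.25 Å at the transition state of the benzyl member and N4-C2 at 2.14 Å and N7-C6 at 2.25 Å at the transition state of the allyl member. The two members with sulfur on N4 have N4-C2 at 2.15 Å and N7-C6 at 2.20 Å at the transition state of the methylsulfonyl member and N4-C2 at 2.12 Å and N7-C6 at 2.23 Å at the transition state of the phenylsulfonyl member.

Distances are one measure, and the change in bond order is another. How much of that change has been made when the top of the climb is reached? For the pair with carbon on N4, the two forming bonds have made 21% of their change in bond order on average at the transition state of the benzyl member, and the two forming bonds have made 21% of their change in bond order on average at the transition state of the allyl member. For the pair with sulfur on N4, the two forming bonds have made 23% of their change in bond order on average at the transition state of the methylsulfonyl member, and the two forming bonds have made 23% of their change in bond order on average at the transition state of the phenylsulfonyl member.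

Is one of the two new bonds further on than the other in any member? At the transition state of the benzyl member, N4-C2 and N7-C6 are about equally far along, with a synchronicity of 0.91 at the transition state of the benzyl member. N4-C2 and N7-C6 are about equally far along at the transition state of the allyl member, with a synchronicity of 0.92 at the transition state of the allyl member. N4-C2 and N7-C6 are about equally far along at the transition state of the methylsulfonyl member, with a synchronicity of 0.96 at the transition state of the methylsulfonyl member. At the transition state of the phenylsulfonyl member, N4-C2 and N7-C6 are about equally far along, with a synchronicity of 0.93 at the transition state of the phenylsulfonyl member.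

One quantity remains, and it belongs to the two ends of the reaction instead of the top of the climb. How much energy separates the two sides of each reaction? In rising order of the reaction energy in electronic energy between the separate, relaxed molecules of the two sides at ωB97M-V/def2-TZVP//B3LYP-D3(BJ)/def2-SVP in the gas phase: the benzyl member, -81.2 kcal/mol, and the allyl member, -80.7 kcal/mol, about the same; the phenylsulfonyl member, -70.2 kcal/mol, and the methylsulfonyl member, -70.0 kcal/mol, about the same. Does the reaction energy go along with the barrier here? Among the four members, in every pair that differs in both, the lower barrier in electronic energy above the separated molecules at ωB97M-V/def2-TZVP//B3LYP-D3(BJ)/def2-SVP in the gas phase goes with the lower reaction energy between the separate, relaxed molecules of the two sides.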